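How do I read this step from its structures, and what barrier does the calculation put in front of it?

Let us go slowly, and look at the groups on and next to the reacting atoms in the drawing: `FC(F)(F)O[C:7](=[CH2:3])[N-:6][N+:5]#[C:9]c1ccccc1>>FC(F)(F)O[C:7]1=[N:6][N:5]=[C:9](c2ccccc2)[CH2:3]1`. As drawn, from left to right, this step is a 1,5-electrocyclisation of an N-vinyl nitrile imine.

The reactant `[CH2:3]=[C:7]([N-:6][N+:5]#[C:9]c1ccccc1)OC(F)(F)F` is an open chain with a phenyl group at one end and a methylene at the other. C9 carries the phenyl group and is joined to N5 by a triple bond. N5 bears the formal positive charge and is joined by a single bond to N6, which bears the formal negative charge. N6 is joined to C7. C7 carries the trifluoromethoxy group through its oxygen and is joined to C3 by a double bond. C3 is the methylene end, with its two hydrogens. The reacting atoms therefore run along the chain as C3, C7, N6, N5, C9, five atoms in all, with C3 and C9 as the two ends.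

Now the changes between those atoms. The two ends join: C9-C3 forms, the one new bond of the step, and no bond breaks as drawn. C9-N5 drops from a triple bond to a double bond. C7-C3 drops to a single bond. N6-C7 rises to a double bond. The nitrogen-nitrogen bond is drawn single on both sides of the arrow.

What is new in the product `FC(F)(F)O[C:7]1=[N:6][N:5]=[C:9](c2ccccc2)[CH2:3]1` is a five-membered ring, and both formal charges are gone. In that ring the trifluoromethoxy group remains on C7, the phenyl group remains on C9, and C3 is a methylene joined to both.

Both barriers count from the reactant at its lowest located minimum, at B3LYP-D3(BJ)/def2-SVP in the gas phase, with geometries and harmonic frequencies of that level; in this class one molecule passes through the saddle point. Zero-point energy is what a molecule's vibrations keep at absolute zero; a barrier takes in its change from starting point to saddle point. A correction of -0.4 kcal/mol leads from 18.3 kcal/mol in electronic energy to 17.9 kcal/mol with zero-point energy. Four in five of 99 counted reactions of the class show a correction from -0.8 kcal/mol to -0.5 kcal/mol, median -0.7 kcal/mol. For a further reaction of the class: its electronic barrier less 0.7 kcal/mol, margin 0.2 kcal/mol: enough in at least four of five counted reactions. What the median correction gives here, 17.6 kcal/mol, misses the computed 17.9 kcal/mol by 0.3 kcal/mol: outside the margin.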